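Nothing about this reaction is taken on trust here; each claim waits for its number. Begin with what is drawn. One partner, `[CH:2]#[N+:3][CH2-:7]`, is a chain of three heavy atoms: C2, which bears one hydrogen, is triply bonded to N3, and N3 is bonded to the methylene carbon C7. N3 is drawn with a positive formal charge and C7 with a negative one. The other partner, `CO[C:4]#[C:1]C`, is an alkyne with two different ends: C4 bears a methoxy group and C1 bears a methyl group.

The product, `CO[C:4]1=[C:1](C)[CH:2]=[N:3][CH2:7]1`, is a ring of five atoms. To reach it, C2-C1 forms and C7-C4 forms. Inside the three-atom chain, C2-N3 drops to a double bond; inside the alkyne, C1-C4 drops to a double bond, with the methoxy and methyl groups still on their own carbons. Each end of the three-atom chain therefore meets one alkyne carbon: the methylene end meets the carbon with the methoxy group, and the end with one hydrogen meets the carbon with the methyl group.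

The drawings leave several things open. Does the ring close in a single passage, or is there a stop on the way? Where on that passage does the transition state lie? How high is it? How long are the two new bonds at the top, and how long are they at the end?

Two conventions have to be fixed for any of this to mean something. For the energies, the level is B3LYP-D3(BJ)/def2-SVP in the gas phase and the energies are given in electronic energy, unless something else is named; a barrier is counted from the complex of the two partners. For the electronic measures, the charges are IAO charges and the bond orders are of Wiberg's kind, in the IAO basis.

Take the shape of the passage as the opening question: the path runs in one stage. Then comes the place of the top, and the transition state comes at 24% of the stretch of the path in which the bonds change. How is that place to be judged? Here judged by how far the bond changes have come, the transition state is early.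

How high is it? The saddle point stands at a barrier of 13.5 kcal/mol in electronic energy above the complex of the two partners at B3LYP-D3(BJ)/def2-SVP in the gas phase. A sceptic asks whether another functional on the same geometry moves the figure; the answer is a barrier of 13.9 kcal/mol in electronic energy above the complex of the two partners at ωB97M-V/def2-TZVP//B3LYP-D3(BJ)/def2-SVP in the gas phase.

What do the atoms look like just past the top? The things to inspect are the two gaps between the partners and the bond orders across them: at 25% of the stretch of the path in which the bonds change the electronic energy at B3LYP-D3(BJ)/def2-SVP in the gas phase is 13.4 kcal/mol above the complex of the two partners, with C2-C1 at 2.57 Å (bond order 0.19), C7-C4 at 2.33 Å (0.23).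

How far along the stretch does each new bond reach the midpoint of its own change? In the calculation, C7-C4 is half changed at 42% of the stretch of the path in which the bonds change, and C2-C1 is half changed at 52% of that stretch.

What remains is the product end. Look again at the same two distances, now as ring bonds, and at the energy relative to the starting complex: at 99% of the stretch of the path in which the bonds change the electronic energy at B3LYP-D3(BJ)/def2-SVP in the gas phase is 76.3 kcal/mol below the complex of the two partners, with C2-C1 at 1.64 Å (bond order 1.00), C7-C4 at 1.55 Å (0.97).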